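The two reactions as drawn are `COC(=O)C[C:8]#[N+:6][S-:5].CO[CH:7]=[CH2:3]>>COC(=O)C[C:8]1=[N:6][S:5][CH2:3][C@@H:7]1OC` for the (methoxycarbonyl)methyl member and `Fc1ccccc1[C:8]#[N+:6][S-:5].CO[CH:7]=[CH2:3]>>CO[C@@H:7]1[C:8](c2ccccc2F)=[N:6][S:5][CH2:3]1` for the 2-fluorophenyl member. Taken from left to right as drawn, the one reaction is a 1,3-dipolar cycloaddition of a nitrile sulfide to an alkene and so is the other.

Both members have the same alkene on the left-hand side, `[CH2:3]=[CH:7]OC`, in which C7 carries a methoxy group and C3 is the methylene end of the double bond. Its partner on that side is in each case a nitrile sulfide: a chain of the three atoms C8, N6 and S5, with a triple bond C8-N6, a formal positive charge on N6 and a formal negative charge on S5. The right-hand side of each reaction is one molecule, built on a five-membered ring of three carbon atoms, one nitrogen and one sulfur. Two bonds form, C8-C7 and S5-C3, joining the alkene to both ends of the chain. C7-C3 drops to a single bond. C8-N6 is a triple bond on the left-hand side and a double bond on the right-hand side, and the formal charges on N6 and S5 are gone.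

The one group that is changed sits on C8, on both sides of each reaction. In the (methoxycarbonyl)methyl member, C8 bears a methylene carbon that carries the ester group; in the 2-fluorophenyl member, it bears a benzene ring with fluorine on the ring carbon next to the point of attachment. C8 is itself one of the atoms whose bonds change, and on the right-hand side it is the ring atom next to C7. The ester group and the fluorine stand further off, the ester group on the carbon attached to C8 and the fluorine on the carbon next to the atom attached to C8.

A reaction energy is, for both members, the difference between the separate, relaxed molecules of the two sides, left-hand side subtracted from right-hand side; a difference of 1.0 kcal/mol or less is too close to call; above that, the lower reaction energy is the more negative or less positive one; structures are not part of the comparison: reactants and products are those optimised at B3LYP-D3(BJ)/def2-SVP for both levels; what is compared throughout is the electronic reaction energy in the gas phase. At M06-2X/def2-TZVP, -44.3 kcal/mol is computed as the reaction energy of the (methoxycarbonyl)methyl member, -40.7 kcal/mol as that of the 2-fluorophenyl member: a difference of 3.6 kcal/mol, and the (methoxycarbonyl)methyl member lies lower. Taken at ωB97M-V/def2-TZVP, the reaction energy is -49.8 kcal/mol in the (methoxycarbonyl)methyl member's case and -46.9 kcal/mol in the 2-fluorophenyl member's: the (methoxycarbonyl)methyl member is lower in reaction energy by 2.9 kcal/mol. The difference, the 2-fluorophenyl member's reaction energy less the (methoxycarbonyl)methyl member's, is itself a reaction energy: that of a formal exchange, the 2-fluorophenyl member's reaction run forwards and the (methoxycarbonyl)methyl member's run backwards. On going from M06-2X/def2-TZVP to ωB97M-V/def2-TZVP the reaction energy of the (methoxycarbonyl)methyl member shifts by -5.5 kcal/mol, the one of the 2-fluorophenyl member by -6.2 kcal/mol: the difference goes from +3.6 kcal/mol to +2.9 kcal/mol, a change of 0.7 kcal/mol. The count for this class covers 1,131 pairs built from 621 reactions: a pair's difference changes by a median of 0.4 kcal/mol, against 6.0 kcal/mol for a reaction energy alone, both as sizes; in eight pairs out of ten the change is 0.8 kcal/mol or less; ranking is possible at M06-2X/def2-TZVP for 890 pairs: at ωB97M-V/def2-TZVP the ranking comes out the same in 823, opposite in none, too close to call in 67; this pair was itself counted. In the case of one more pair from this class, take the difference as it stands at M06-2X/def2-TZVP and use that value at ωB97M-V/def2-TZVP: eight pairs out of ten stay within 0.8 kcal/mol; of the 890 ranked pairs the ranking survives in 823; one reaction energy alone shifts by 6.0 kcal/mol in the median, at least double the 0.4 kcal/mol of a difference; the accuracy of either level is not what these counts test. Held against that rule, this pair's difference changes by 0.7 kcal/mol, within the rule's 0.8 kcal/mol; the (methoxycarbonyl)methyl member stays the lower member, at M06-2X/def2-TZVP and at ωB97M-V/def2-TZVP.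

How often such an estimate holds was counted on some computed cases of the class; for further cases it may hold less often.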